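In `CCC[C:7]#[N+:6][S-:9].c1coc([C:8]#[CH:2])n1>>CCC[c:7]1[n:6][s:9][c:8](-c2ncco2)[cH:2]1`, a propyl chain sits on C7, and C7 is triple-bonded to N6, which bears the positive formal charge; S9, with the negative formal charge, ends that chain of three atoms. On the alkyne, the oxazole ring sits on C8 and a hydrogen sits on C2. Two bonds form, C7-C2 and S9-C8, so a new ring closes through C7, N6, S9, C8 and C2, with the propyl chain on C7 and the oxazole ring on C8. As drawn, from left to right, this step is a 1,3-dipolar cycloaddition of a nitrile sulfide to an alkyne.

How high is the barrier of this step? What happens to that height as one kind of energy gives way to the next? And from which point on the path is it counted? What follows is electronic energy at ωB97M-V/def2-TZVP on geometries from B3LYP-D3(BJ)/def2-SVP in the gas phase wherever nothing else is named, with each barrier counted from the separated molecules. On that footing the calculation finds a 9.0 kcal/mol barrier in electronic energy above the separated molecules at ωB97M-V/def2-TZVP//B3LYP-D3(BJ)/def2-SVP in the gas phase.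

The sequence of energies starts from this bare value, and the saddle point stays the same throughout. The first entry behind it is a 9.4 kcal/mol barrier in electronic energy with zero-point energy above the separated molecules at ωB97M-V/def2-TZVP//B3LYP-D3(BJ)/def2-SVP in the gas phase. Next comes a 9.3 kcal/mol barrier in enthalpy above the separated molecules at ωB97M-V/def2-TZVP//B3LYP-D3(BJ)/def2-SVP in the gas phase. The step to free energy brings a 21.2 kcal/mol barrier in free energy (harmonic, 1 atm) above the separated molecules at ωB97M-V/def2-TZVP//B3LYP-D3(BJ)/def2-SVP in the gas phase. The treatment of the low modes then gives a 22.6 kcal/mol barrier in free energy (low modes after Grimme, 1 atm) above the separated molecules at ωB97M-V/def2-TZVP//B3LYP-D3(BJ)/def2-SVP in the gas phase.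

The standard state of a free energy for dissolved species is the reference concentration at which every species is taken to be present, fixed by convention. On that reference the harmonic treatment brings a 19.3 kcal/mol barrier in free energy (harmonic, 1 M) above the separated molecules at ωB97M-V/def2-TZVP//B3LYP-D3(BJ)/def2-SVP in the gas phase. The treatment after Grimme brings a 20.7 kcal/mol barrier in free energy (low modes after Grimme, 1 M) above the separated molecules at ωB97M-V/def2-TZVP//B3LYP-D3(BJ)/def2-SVP in the gas phase.

Can the count begin at another minimum on the path? Counted from there, the saddle point carries a 16.7 kcal/mol barrier in electronic energy above the complex of the two partners at ωB97M-V/def2-TZVP//B3LYP-D3(BJ)/def2-SVP in the gas phase. Its free-energy counterpart is a 17.2 kcal/mol barrier in free energy (low modes after Grimme, 1 atm) above the complex of the two partners at ωB97M-V/def2-TZVP//B3LYP-D3(BJ)/def2-SVP in the gas phase.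

How far apart do the two zeros lie? Counted from the complex of the two partners the barrier in electronic energy at B3LYP-D3(BJ)/def2-SVP in the gas phase is 9.5 kcal/mol higher than counted from the separated molecules. Keep basis-set superposition in mind: with a double-zeta basis, partners that sit close use each other's basis functions, so the complex and the saddle point both come out a few kcal/mol too low relative to the separated molecules.

The path ends at the closed ring of the product. The step has a reaction energy of -75.1 kcal/mol in electronic energy between the minima at the two ends of the path at B3LYP-D3(BJ)/def2-SVP in the gas phase. The same path has a reaction energy of -81.4 kcal/mol in electronic energy between the minima at the two ends of the path at ωB97M-V/def2-TZVP//B3LYP-D3(BJ)/def2-SVP in the gas phase.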